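Student: If I know the barriers of a whole class of rearrangements, how high can I say the barrier of one particular member is before anything has been run for it?

Tutor: That comes down to a narrower question: how far can a class's median stand in for one of its members? Let us take a case and go through it from the drawings.

The reactant is `COC(C)(C)[C@@H](N)CN`, with labels `C[O:8][C:7](C)(C)[C@@H:3](N)[CH2:4]N`. The methoxy oxygen O8 is bonded to C7, the carbon that also bears two methyl groups. C7 is bonded to C3, which bears an amino group, and C3 is bonded to C4, the methylene carbon with the other amino group. The product is `CO[C@@H](N)C(C)(C)CN`, with labels `C[O:8][C@@H:3](N)[C:7](C)(C)[CH2:4]N`. Now O8 is bonded to C3 and C4 is bonded to C7, while the link between C7 and C3 is drawn in both structures. So two neighbours have traded their substituents. C7-C4 forms and C3-O8 forms; C3-C4 breaks and C7-O8 breaks. The reacting atoms form a ring of four atoms at the transition state.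

What makes this reaction one of a class, and over which reactions are the class's numbers counted?

The members of the class share this much: C7-C4 and C3-O8 form, and C3-C4 and C7-O8 break, from one reactant molecule, in the RGD1 data set, computed anew at B3LYP-D3(BJ)/def2-SVP. Nothing else is shared by rule. The numbers of the class are counted over the 57 reactions of this class from the RGD1 data set that we have computed anew, each with a path of our own that joins its two ends.

Before the energies, the convention: energies are given in electronic energy at ωB97M-V/def2-TZVP//B3LYP-D3(BJ)/def2-SVP in the gas phase, unless something else is named, and a barrier is counted from the minimum at the reactant end of the path. The anchor is a median barrier of the class of 86.7 kcal/mol in electronic energy above the minimum at the reactant end of the path. How wide is the spread around it? At one end stands a 10th-percentile barrier of the class of 81.9 kcal/mol. At the other end stands a 90th-percentile barrier of the class of 93.4 kcal/mol.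

The median is a figure of the class and is not this reaction's own barrier. What figure does the card offer for our case when our case is kept out of the count? Here, the class card's estimate of 86.6 kcal/mol for the barrier in electronic energy above the minimum at the reactant end of the path at ωB97M-V/def2-TZVP//B3LYP-D3(BJ)/def2-SVP in the gas phase, made without this reaction, came out 1.4 kcal/mol too low. How good is this way of estimating over the reactions counted? Its test gives a mean absolute error of 4.1 kcal/mol for the card's own estimate of the barrier in electronic energy (the median of the other members), each member left out in turn.

Now the reaction's own energies. For the climb to the saddle point the calculation finds a barrier of 88.0 kcal/mol in electronic energy above the minimum at the reactant end of the path at ωB97M-V/def2-TZVP//B3LYP-D3(BJ)/def2-SVP in the gas phase. Between the two ends of the path lies a reaction energy of -3.2 kcal/mol in electronic energy between the minima at the two ends of the path at ωB97M-V/def2-TZVP//B3LYP-D3(BJ)/def2-SVP in the gas phase.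

Can the same be done for the geometry of the saddle point? The class offers a median C7-O8 length of 2.18 Å at the transition states of the class and a 90th-percentile C7-O8 length of 2.46 Å, and for the new bond to oxygen a 10th-percentile C3-O8 length of 1.96 Å. For the two bonds to C7, the class card's estimate of 2.15 Å for C7-C4 at the transition state, made without this reaction, came out 0.11 Å too short, and the class card's estimate of 2.17 Å for C7-O8 at the transition state, made without this reaction, came out 0.11 Å too short. For the two bonds to C3, the class card's estimate of 2.38 Å for C3-O8 at the transition state, made without this reaction, came out 0.04 Å too short, and the class card's estimate of 2.23 Å for C3-C4 at the transition state, made without this reaction, came out 0.01 Å too long. The optimised saddle point itself has 2.26 Å for C7-C4 and 2.42 Å for C3-O8 and 2.22 Å for C3-C4 and 2.28 Å for C7-O8 at the transition state.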